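When a diazo ester meets a terminal alkyne, which alkyne carbon ends up bonded to the diazo carbon? The diazo partner is `COC(=O)[CH:8]=[N+:3]=[N-:9]`: C8 carries the ester group and one hydrogen, and the chain of C8, N3 and N9 ends in the terminal nitrogen N9. The alkyne is `CCCC[C:4]#[CH:6]`: C4 carries the butyl chain and C6 carries hydrogen. The three-atom chain has two ends and the triple bond has two carbons, and these can pair in two ways, each closing a five-membered ring. One pairing is the substituted carbon at carbon path, `COC(=O)[CH:8]=[N+:3]=[N-:9].CCCC[C:4]#[CH:6]>>CCCC[C:4]1=[CH:6][N:9]=[N:3][C@@H:8]1C(=O)OC`: C8-C4 forms and N9-C6 forms, giving `CCCCC1=CN=N[C@@H]1C(=O)OC`. The other is the substituted carbon at nitrogen path, `COC(=O)[CH:8]=[N+:3]=[N-:9].CCCC[C:4]#[CH:6]>>CCCC[C:4]1=[CH:6][C@H:8](C(=O)OC)[N:3]=[N:9]1`: C8-C6 forms and N9-C4 forms, giving `CCCC[C:4]1=[CH:6][C@H:8](C(=O)OC)[N:3]=[N:9]1`. On either path C8-N3 drops to a single bond, and C4-C6 is drawn as a double bond in the product. By bond order is meant the Wiberg bond order in the IAO basis, at B3LYP-D3(BJ)/def2-SVP. Three questions stay open. How far have the new bonds come at each transition state? Do the two new bonds of a path keep pace with each other? And how high is the barrier on each path?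

Both transition states hold the reacting atoms in a ring of five atoms, with the carbonyl group on C8 s-trans. Take the substituted carbon at carbon path: C8-C4 has made 29% of its change in bond order at the transition state of the substituted carbon at carbon path, and N9-C6 has made 29% of its change in bond order. At the transition state of the substituted carbon at carbon path, C8-C4 and N9-C6 are about equally far along. Turning to the substituted carbon at nitrogen path, C8-C6 has made 31% of its change in bond order at the transition state of the substituted carbon at nitrogen path, and N9-C4 has made 25% of its change in bond order.

With both saddle points in view, the question of height comes next. Unless the sentence names something else, read every energy as electronic energy at ωB97M-V/def2-TZVP on geometries from B3LYP-D3(BJ)/def2-SVP in the gas phase and every barrier as measured from the separated molecules. Set side by side, the barrier in electronic energy above the separated molecules at ωB97M-V/def2-TZVP//B3LYP-D3(BJ)/def2-SVP in the gas phase on the substituted carbon at nitrogen path, 19.5 kcal/mol, and that on the substituted carbon at carbon path, 19.9 kcal/mol, are about the same. The gap between the two is the figure that bears on the opening question: the barrier in electronic energy above the separated molecules at ωB97M-V/def2-TZVP//B3LYP-D3(BJ)/def2-SVP in the gas phase of the substituted carbon at carbon path and that of the substituted carbon at nitrogen path lie 0.4 kcal/mol apart, which counts as about the same. On the fork itself, the substituted carbon at nitrogen path and the substituted carbon at carbon path lie too close to name a winner.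

What, then, sets the two transition states apart? One question concerns their position on the path. The transition state is early in both paths, and the mean share of their change in bond order that the two forming bonds have made at the transition state of the substituted carbon at nitrogen path, 28%, and that at the transition state of the substituted carbon at carbon path, 29%, are about the same. Another concerns the balance between the two new bonds of each path, and here the synchronicity at the transition state of the substituted carbon at nitrogen path, 0.90, is smaller than that at the transition state of the substituted carbon at carbon path, 0.99. What of the two products? The reaction energy in electronic energy between the separate, relaxed molecules of the two sides at ωB97M-V/def2-TZVP//B3LYP-D3(BJ)/def2-SVP in the gas phase on the substituted carbon at nitrogen path, -47.6 kcal/mol, and that on the substituted carbon at carbon path, -48.3 kcal/mol, are about the same. One comparison remains: the barrier in electronic energy above the separated molecules at B3LYP-D3(BJ)/def2-SVP in the gas phase on the substituted carbon at nitrogen path, 15.7 kcal/mol, is higher than that on the substituted carbon at carbon path, 14.6 kcal/mol.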